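The structure `CC(=O)N(C)c1ccccc1-[c:8]1[n:9][n:2][n:4](C)[n:3]1` carries a methyl group on N4 and a benzene ring on C8. On that benzene ring, the carbon next to the one joined to C8 bears an amide nitrogen, and this nitrogen holds a methyl group and an acetyl group. The whole change as drawn is `CC(=O)N(C)c1ccccc1-[c:8]1[n:9][n:2][n:4](C)[n:3]1>>CC(=O)N(C)c1ccccc1[C:8]#[N+:3][N-:4]C.[N:9]#[N:2]`. As drawn, from left to right, this step is a loss of dinitrogen from a 2,5-disubstituted tetrazole to a nitrile imine.

The reactant is one molecule with a five-membered ring of one carbon and four nitrogens. Going round that ring from C8, the atoms are N9, N2, N4 and N3, and N3 closes back onto C8. N4 stands between N2 and N3 and is the one ring nitrogen with a substituent. C8 stands between N9 and N3 and is the one ring carbon. N2, N3 and N9 bear no group. Two bonds of the ring break: C8-N9 and N4-N2. Cutting these two divides the ring into two pieces: N9 with N2, and C8 with N3 and N4. The bond between N3 and N4 stands on both sides of the reaction. The pair N9 and N2 departs as a separate molecule, `[N:9]#[N:2]`, with N2-N9 drawn as a triple bond. In the other product, `C[N-:4][N+:3]#[C:8]c1ccccc1N(C)C(C)=O`, the ring is gone: C8, still joined to the benzene ring, has a triple bond to N3, which bears a positive charge, and N4, still bearing its methyl group, bears a negative charge. The acetyl group, the amide nitrogen and its methyl group are drawn alike on both sides.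

Geometries from B3LYP-D3(BJ)/def2-SVP; on them electronic energies in the gas phase, barriers from the reactant at its lowest located minimum. At B3LYP/def2-SVP this step's barrier is 43.2 kcal/mol, at B3LYP-D3(BJ)/def2-SVP 42.3 kcal/mol: a move by -0.9 kcal/mol. The 171 steps of its class computed alike show -0.1 kcal/mol in the median for that change, eight of ten between -0.6 kcal/mol and +0.2 kcal/mol: this step lies under the lower end of that span. The class's median move, -0.1 kcal/mol, is small: what counts on a next step of this class computed alike is the allowance: the barrier at B3LYP/def2-SVP with the median added came within 0.5 kcal/mol of the barrier at B3LYP-D3(BJ)/def2-SVP in eight of ten or more of these steps. For this step the sum is 43.1 kcal/mol and the barrier at B3LYP-D3(BJ)/def2-SVP 42.3 kcal/mol: 0.8 kcal/mol apart, outside the allowance; without the median added the miss is 0.9 kcal/mol; this step is one of the 171 steps counted.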